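`C[C:9](=[O:7])[CH2:4][B:5]1OCCCO1`

I start with what sits where. C4 is a methylene carbon with two neighbours that matter: boron, B5, on one side and the carbonyl carbon, C9, on the other. C9 also carries a methyl group and the carbonyl oxygen, O7. B5 belongs to a six-membered ring, where two ring oxygens are joined through a chain of three carbons.

Now the step itself: `C[C:9](=[O:7])[CH2:4][B:5]1OCCCO1>>C[C:9]([O:7][B:5]1OCCCO1)=[CH2:4]`. The step drawn here, read from left to right, is a 1,3-shift of boron from carbon to oxygen in an alpha-boryl ketone.

I read the changes off the drawing. B5-O7 forms. B5-C4 breaks. C4-C9 rises to a double bond. C9-O7 drops to a single bond. The six-membered ring is drawn alike on both sides.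

So I have three questions. How high is the saddle point between these two structures? How far apart do the two ends lie? And how far does each number differ from level to level?

I fix the geometries before anything else. The saddle point and the minima on both sides were optimised at B3LYP-D3(BJ)/def2-SVP. Every other level I use is a single point on those geometries. The level is B3LYP-D3(BJ)/def2-SVP in the gas phase, the energies are given in electronic energy and a barrier is counted from the reactant at its lowest located minimum, unless something else is named.

The calculation gives a 27.9 kcal/mol barrier in electronic energy above the reactant at its lowest located minimum at B3LYP-D3(BJ)/def2-SVP in the gas phase. For the two ends I note a reaction energy that comes to -10.3 kcal/mol in electronic energy between the reactant and the product, each at its lowest located minimum at B3LYP-D3(BJ)/def2-SVP in the gas phase. Those two numbers are my anchor.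

Now I go through the other levels, one functional after another, one basis set after another. B3LYP/def2-SVP opens the series. The saddle point here has a 27.7 kcal/mol barrier in electronic energy above the reactant at its lowest located minimum at B3LYP/def2-SVP//B3LYP-D3(BJ)/def2-SVP in the gas phase. Beside it stands a reaction energy that comes to -11.0 kcal/mol in electronic energy between the reactant and the product, each at its lowest located minimum at B3LYP/def2-SVP//B3LYP-D3(BJ)/def2-SVP in the gas phase. Set against B3LYP-D3(BJ)/def2-SVP, B3LYP/def2-SVP//B3LYP-D3(BJ)/def2-SVP moves the barrier, counted from the reactant at its lowest located minimum, by 0.2 kcal/mol: the two values count as about the same; both barriers are in electronic energy in the gas phase.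

I turn to a different basis set, B3LYP-D3(BJ)/6-31G(d). On those same geometries the calculation yields a 29.1 kcal/mol barrier in electronic energy above the reactant at its lowest located minimum at B3LYP-D3(BJ)/6-31G(d)//B3LYP-D3(BJ)/def2-SVP in the gas phase. For the ends it yields a reaction energy that comes to -9.0 kcal/mol in electronic energy between the reactant and the product, each at its lowest located minimum at B3LYP-D3(BJ)/6-31G(d)//B3LYP-D3(BJ)/def2-SVP in the gas phase. Set against B3LYP-D3(BJ)/def2-SVP, B3LYP-D3(BJ)/6-31G(d)//B3LYP-D3(BJ)/def2-SVP raises the barrier, counted from the reactant at its lowest located minimum, by 1.2 kcal/mol; both barriers are in electronic energy in the gas phase.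

Another functional now, with two basis sets. I take M06-2X/6-311+G(d,p) to begin with. The computed saddle point has a 27.9 kcal/mol barrier in electronic energy above the reactant at its lowest located minimum at M06-2X/6-311+G(d,p)//B3LYP-D3(BJ)/def2-SVP in the gas phase. With it comes a reaction energy that comes to -10.1 kcal/mol in electronic energy between the reactant and the product, each at its lowest located minimum at M06-2X/6-311+G(d,p)//B3LYP-D3(BJ)/def2-SVP in the gas phase. Set against B3LYP-D3(BJ)/def2-SVP, M06-2X/6-311+G(d,p)//B3LYP-D3(BJ)/def2-SVP moves the barrier, counted from the reactant at its lowest located minimum, by 0.0 kcal/mol: the two values count as about the same; both barriers are in electronic energy in the gas phase.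

Then the second basis set, M06-2X/def2-TZVP. I write down a 26.2 kcal/mol barrier in electronic energy above the reactant at its lowest located minimum at M06-2X/def2-TZVP//B3LYP-D3(BJ)/def2-SVP in the gas phase. Alongside it I write a reaction energy that comes to -12.6 kcal/mol in electronic energy between the reactant and the product, each at its lowest located minimum at M06-2X/def2-TZVP//B3LYP-D3(BJ)/def2-SVP in the gas phase. Set against B3LYP-D3(BJ)/def2-SVP, M06-2X/def2-TZVP//B3LYP-D3(BJ)/def2-SVP lowers the barrier, counted from the reactant at its lowest located minimum, by 1.7 kcal/mol; both barriers are in electronic energy in the gas phase.

One functional remains, ωB97X-D/def2-SVP. On the same geometries I note a 27.0 kcal/mol barrier in electronic energy above the reactant at its lowest located minimum at ωB97X-D/def2-SVP//B3LYP-D3(BJ)/def2-SVP in the gas phase. For the two ends there is a reaction energy that comes to -8.2 kcal/mol in electronic energy between the reactant and the product, each at its lowest located minimum at ωB97X-D/def2-SVP//B3LYP-D3(BJ)/def2-SVP in the gas phase. Set against B3LYP-D3(BJ)/def2-SVP, ωB97X-D/def2-SVP//B3LYP-D3(BJ)/def2-SVP moves the barrier, counted from the reactant at its lowest located minimum, by 0.9 kcal/mol: the two values count as about the same; both barriers are in electronic energy in the gas phase.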